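Bonds to make and break, read off `[CH3:1][OH:8].CC(C)/[CH:7]=[N:5]/C>>[CH2:1]=[O:8].CC(C)[CH2:7][NH:5]C`: H1-C7 and H8-N5 form, H1-C1 and O8-H8 break. On the left stand methanol, `CO`, and an imine, `C/N=C/C(C)C`; on the right stand formaldehyde, `C=O`, and a secondary amine, `CNCC(C)C`. The step drawn here, read from left to right, is an uncatalysed transfer of two hydrogens from an alcohol to an imine.

Keeping track of the atoms, since that is where I slip. H1 starts on C1 and ends on C7. H8 starts on O8 and ends on N5. One hydrogen therefore goes from carbon to carbon, the other from oxygen to nitrogen. C1-O8 rises to a double bond, and C7-N5 drops to a single bond. That makes six changes to remember: four bonds that form or break, and two that change order. No bond forms between C1 or O8 and C7 or N5, so two molecules go in and two separate molecules come out.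

Now what sits on the reacting atoms. The methanol side carries nothing but hydrogen: C1 bears H1 and two other hydrogens, and O8 bears H8 and is otherwise bonded to C1 alone. The two other hydrogens stay on C1 and become the two hydrogens of formaldehyde. The imine side carries one carbon group on each end of the double bond. C7 bears one hydrogen and an isopropyl group, whose branching carbon stands directly next to C7 and bears two methyl groups and one hydrogen. N5 bears a methyl group and, as drawn, no hydrogen.

In the amine, C7 has become a methylene carbon bearing the former H1 and the hydrogen it already had, and it stands between the isopropyl group and N5. Read from N5, that stretch is an isobutyl group. N5 now bears the former H8, the methyl group and C7. The isopropyl group and the methyl group on N5 come through with their own bonds untouched. None of the four drawn species has a ring or a formal charge.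

A bond's progress is the share made of its change in Wiberg bond order from end to end of the path; the energies, electronic, in the gas phase, at B3LYP-D3(BJ)/def2-SVP, count from the complex of the two partners. The barrier comes to 32.5 kcal/mol, the reaction energy to +7.1 kcal/mol. The saddle point in numbers: H1-C7 1.54 Å (bond order 0.32), H8-N5 1.13 Å (bond order 0.62), H1-C1 1.28 Å (bond order 0.60) and O8-H8 1.39 Å (bond order 0.27). 51%: so far, on the mean, the four forming and breaking bonds have come at the saddle point; over 76 steps of the class, computed alike, the median is 52%, and the middle eight tenths run from 49% to 56%: this step lies inside that span. Of these steps the half with a reaction energy of +3.8 kcal/mol or under has its saddle points at a median of 50%, the other half at 54%: in this class the bonds have come less far at the saddle points of the less uphill steps; this step is of the more uphill half. Three classes, computed alike and ordered by their median reaction energies, each with that median and, behind it, the median of how far the bonds have come at its saddle points: a 1,3-dipolar cycloaddition of a nitrile sulfide to a nitrile, 55 steps: -51.7 kcal/mol, 20%; a 1,3-dipolar cycloaddition of a nitrone to an imine, 62 steps: -12.4 kcal/mol, 44%; this step's class, 76 steps: +3.8 kcal/mol, 52%. Within 4 points of the median of this step's class: there lie eight of ten or more of its steps, and so much a next step of the class has to allow for; less far the less uphill that next step is.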